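In `FC(F)(F)[C:8]#[N+:6][O-:9].C[C:3](c1ncco1)=[O:7]>>C[C@:3]1(c2ncco2)[O:9][N:6]=[C:8](C(F)(F)F)[O:7]1`, two bonds have to be made, C8-O7 and O9-C3. The step drawn here, read from left to right, is a 1,3-dipolar cycloaddition of a nitrile oxide to a carbonyl group. Partner A is `[O-:9][N+:6]#[C:8]C(F)(F)F`, which bears N6, C8 and O9, and partner B is `C[C:3](=[O:7])c1ncco1`, which bears C3 and O7. The drawing shows further changes within the partners: C8-N6 goes from a triple to a double bond, and O7-C3 drops to a single bond. O9-N6 is drawn as a single bond on both sides. Partner A carries formal charges, positive on N6 and negative on O9, and the product carries none. C8 bears the trifluoromethyl group, and C3 bears a methyl group and an oxazole ring. The atoms C3, O9, N6, C8 and O7 close into one ring, in which C3 holds both O9 and O7. How far have the two new bonds come at the transition state, and where between the two ends of the path does that point lie? Which partner gives electrons, and what does it cost to bend each partner into shape?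

The saddle point has a single imaginary frequency of 464i cm-1. Its geometry shows C8-O7 at 1.86 Å and O9-C3 at 2.40 Å at the transition state. For comparison, the optimised product has C8-O7 at 1.35 Å at the product end of the path and O9-C3 at 1.45 Å. The charges are IAO charges and the bond orders are of Wiberg's kind, in the IAO basis, at B3LYP-D3(BJ)/def2-SVP. On this scale, the bond order of O9-C3 at the transition state, 0.19, is smaller than that of C8-O7, 0.37. Along the path, C8-O7 has made 35% of its change in bond order at the transition state, and O9-C3 has made 21% of its change in bond order. The two forming bonds have made 28% of their change in bond order on average, and the calculation assigns a synchronicity of 0.74 at the transition state. Among the bonds present in the partners, the calculation has C8-N6 with a bond order of 2.07 at the transition state, O7-C3 with a bond order of 1.51 and O9-N6 with a bond order of 1.38. The path runs in one stage, and this is an early transition state.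

Now the electrons. In the computed structure, partner B has given up 0.04 e of charge at the transition state, and partner A has taken up 0.04 e of charge at the transition state. Do the frontier orbitals single out one direction of flow? The gap from the HOMO of partner A to the LUMO of partner B at B3LYP-D3(BJ)/def2-SVP, 6.3 eV, and the gap from the HOMO of partner B to the LUMO of partner A at B3LYP-D3(BJ)/def2-SVP, 6.3 eV, are about the same.

How high is the climb? Unless something else is named, an energy here is an electronic energy at PBE0-D3(BJ)/def2-TZVP on geometries from B3LYP-D3(BJ)/def2-SVP in the gas phase, and a barrier is counted from the complex of the two partners. The calculation gives a barrier in electronic energy above the complex of the two partners at PBE0-D3(BJ)/def2-TZVP//B3LYP-D3(BJ)/def2-SVP in the gas phase that comes to 18.6 kcal/mol. What does the bending of each partner cost? For the two partners, the electronic distortion energy of partner B at B3LYP-D3(BJ)/def2-SVP in the gas phase, 3.5 kcal/mol, is smaller than that of partner A, 24.2 kcal/mol. Against this cost stands an electronic interaction energy of -16.8 kcal/mol between the two distorted partners at the transition state at B3LYP-D3(BJ)/def2-SVP in the gas phase. The 24.2 kcal/mol of electronic energy to distort partner A, the 3.5 kcal/mol of electronic energy to distort partner B and the electronic interaction energy of -16.8 kcal/mol between them add up to the barrier of 10.9 kcal/mol in electronic energy above the separated molecules at B3LYP-D3(BJ)/def2-SVP in the gas phase. Where does the step end? The path closes with a reaction energy of -29.9 kcal/mol in electronic energy between the minima at the two ends of the path at PBE0-D3(BJ)/def2-TZVP//B3LYP-D3(BJ)/def2-SVP in the gas phase.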